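The molecule is `c1ccc(Oc2ccc(C(=[O:4])[c:8]3cn(Cc4c[nH]cn4)[cH:3][c:9]3-[c:5]3[c:1]4[cH:10]cccc4cc[cH:2]3)cc2)cc1`. Reading from the left, a phenyl ring is joined through an ether oxygen to a benzene ring, and the para carbon of that ring carries a ketone whose oxygen is O4. The ketone carbon sits on C8 of a five-membered pyrrole ring, whose nitrogen holds a methylene group leading on to an imidazole ring. Next to C8 in the pyrrole lies C9, and from C9 a single bond runs to C5 of a naphthalene unit. This bond, C9-C5, is the moving part.

OrbMol v2 (a neural network potential) gave both energies and geometries. Around C9-C5, C8 bears an acyl carbon, C3 bears a hydrogen, C1 belongs to a fused ring and C2 bears a hydrogen. No bond forms or breaks: this is a turn about the bond that joins two aromatic rings, through the flat form. On the pyrrole side, H3 sits on C3 and O4 belongs to the ketone on C8; on the naphthalene side, H2 sits on C2 and H10 sits on the carbon attached to C1.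

The drawing leaves several questions open. Which atoms pair up as the rings cross? How far does the twist unwind at the crossing? How near does O4 come to H2, and how near do H3 and H10 come on the opposite edge? Does C9-C5 stretch, and does the angle at C5 bend? What does the passage cost, and does the end lie above the start?

Take the geometry first. In the flat form C8 lines up with C2, and C3 with C1. The passage with C8 facing C1 was not computed. The twist about C9-C5 reads 6° at the saddle, against about 60° before the turn and about 55° after the turn. The torsion C8-C9-C5-C1 measures 170° at the saddle. Where C8 passes C2, O4···H2 closes to 2.00 Å in the transition state. On the edge where C3 faces C1, the closest contact at the saddle point is H3···H10 at 1.68 Å. C9-C5 moves from 1.48 Å through 1.49 Å at the transition state to 1.48 Å. Before the turn the angle C9-C5-C2 is 119°, at the saddle point 117°, after the turn 120°.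

The potential aims to copy ωB97M-V with def2-TZVPD. Now the energies, read along the same path. The measure is gas-phase electronic energy, from the starting form, unless said otherwise. The turn requires a climb of 9.8 kcal/mol in electronic energy to the saddle point. The same passage carries a free energy barrier of 11.6 kcal/mol at 298 K (low modes after Grimme). The path was followed from a single starting conformer. The end lies at 0.3 kcal/mol in electronic energy against the start, which counts as level. The free energy of the step at 298 K comes to 1.1 kcal/mol.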